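`[CH:5]#[N+:8][O-:3].C/[N:2]=[CH:7]/CC(F)(F)F>>C[N:2]1[CH:5]=[N:8][O:3][C@@H:7]1CC(F)(F)F`

`Br[C:5]#[N+:8][O-:3].C/[N:2]=[CH:7]/CC(F)(F)F>>C[N:2]1[C:5](Br)=[N:8][O:3][C@@H:7]1CC(F)(F)F`

The two reactions shown share their class: either one, taken from left to right as drawn, is a 1,3-dipolar cycloaddition of a nitrile oxide to an imine.

The single change between the two structures is the atom on C5: a hydrogen atom in the hydrogen member, a bromine atom in the bromo member. Each left-hand side holds two separate molecules. One is the nitrile oxide, a chain of three atoms: C5 is triple-bonded to N8, and N8 is bonded to O3, with a formal positive charge on N8 and a formal negative charge on O3. The other is the imine, the same in both members: N2 carries a methyl group and is double-bonded to C7, and C7 carries a trifluoroethyl group. Each right-hand side holds one molecule, a ring of five atoms running N2, C5, N8, O3, C7, and the formal charges are gone. This ring has two bonds that the left-hand side lacks: C5-N2 and O3-C7. No bond is gone altogether, but C5-N8, triple on the left, is double on the right, and N2-C7 drops to a single bond. The changed group sits directly on an atom whose bonds change. In the nitrile oxide it stands on the end atom C5; in the product it stands on the ring atom C5, between N2 and N8.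

Either member's reaction energy is a difference between the separate, relaxed molecules of the two sides: right-hand side less left-hand side; only the kind of energy changes; level and medium stay B3LYP-D3(BJ)/def2-SVP and the gas phase; two reaction energies within 1.0 kcal/mol of each other are too close to call; otherwise the more negative one is named as the lower; structures are not part of the comparison: reactants and products are those of B3LYP-D3(BJ)/def2-SVP, and so are the harmonic frequencies; in the free energies the temperature is 298.15 K and each molecule is an ideal gas at 1 atm; two molecules end as one in both reactions: translation and rotation are given up for vibration, a loss of entropy that the free energy counts and the electronic energy does not.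

For the reaction energy in electronic energy the calculation returns -40.8 kcal/mol for the hydrogen member and -46.8 kcal/mol for the bromo member, so that the bromo member lies 6.0 kcal/mol lower.

In free energy the hydrogen member shows a reaction energy of -24.1 kcal/mol, the bromo member one of -30.2 kcal/mol, so that the bromo member lies 6.1 kcal/mol lower.

Run the bromo member's reaction forwards and the hydrogen member's backwards, on paper: the energy of that exchange is the bromo member's reaction energy less the hydrogen member's.

On going from electronic energy to free energy the reaction energy of the hydrogen member shifts by +16.7 kcal/mol, the one of the bromo member by +16.6 kcal/mol; with its sign, the difference is -6.0 kcal/mol before and -6.1 kcal/mol after the change, 0.1 kcal/mol apart.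

From 67 reactions of this class 81 pairs were formed and counted: a pair's difference changes by a median of 0.8 kcal/mol, against 17.3 kcal/mol for a reaction energy alone, both as sizes; in eight pairs out of ten the change is 1.7 kcal/mol or less; 67 pairs can be ranked in electronic energy, and in free energy the ranking is unchanged in 58, reversed in none and lost, as too close, in 9; this pair is one of the pairs counted for the class.

If a pair is a new one of this class, estimate the difference in free energy by the one in electronic energy; eight times out of ten the two lie within 1.7 kcal/mol; the lower member stays the lower in 58 of 67 pairs that can be ranked; a difference changes by 0.8 kcal/mol in the median, a reaction energy on its own shifts by 17.3 kcal/mol: at least twice as much; agreement between the two settings is counted; the accuracy of the harmonic treatment is a separate matter.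

This pair: a change of 0.1 kcal/mol in the difference, within the 1.7 kcal/mol that covers eight pairs in ten; in electronic energy as in free energy, the lower reaction energy belongs to the bromo member.

How often such an estimate holds was counted on some computed cases of the class; for further cases it may hold less often.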